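The forecaster could see the structures, the bonds that change, the level, the medium and the question. It could see no number from the calculation. So I start where it started, with the drawing. The step as drawn is `CS(=O)(=O)[N:4]=[N+:2]=[N-:6].C[C:3]([N+](=O)[O-])=[CH2:9]>>CS(=O)(=O)[N:4]1[N:2]=[N:6][CH2:9][C@:3]1(C)[N+](=O)[O-]`.

As drawn, from left to right, this step is a 1,3-dipolar cycloaddition of an azide to an alkene.

Partner A is `CS(=O)(=O)[N:4]=[N+:2]=[N-:6]`, which bears N2, N4 and N6, and partner B is `[CH2:9]=[C:3](C)[N+](=O)[O-]`, which bears C3 and C9.

I read the atoms off one by one. N4 carries the sulfonyl group and sits at one end of the azide chain. N2 is the middle nitrogen. N6 is the terminal nitrogen. On the alkene, C3 carries the nitro group and a methyl group. C9 is the methylene end. N4-C3 forms. N6-C9 forms. The drawn product has a ring of five atoms: N4, N2, N6, C9 and C3. C3 ends up bonded to N4, C9, the methyl carbon and the nitro nitrogen.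

Now the forecaster's reasoning, step by step. The forecaster mistook N6 for the nucleophilic end, which in an azide is the substituted nitrogen, here N4. It likewise mistook N4 for the electrophilic end, which is the terminal nitrogen, N6. It thought the nitro group would make C9 the strongly electrophilic carbon. The forecaster expected N6 and C9 to pair up for that reason. It expected a clearly advanced N6-C9 contact at the transition state. It expected N4-C3 to stay much longer. The forecaster argued that the electronic drive would be weaker at that end. It reasoned that bonding to a carbon with two substituents would carry a penalty too.

Then the barrier. The forecaster argued that both partners were electron-poor and that the frontier match would be moderate only. It expected that match to cost energy at the barrier. It also reasoned that the polarised alkene and the uneven bond formation would keep the barrier from being prohibitive. It pictured one bond clearly forming and the other still long. The forecaster concluded that the transition state would be central.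

Now the calculation, one item at a time. I take the lengths at the saddle point, starting at the methylene end. The optimised saddle point has N6-C9 at 1.99 Å at the transition state. The forecast of 2.05 Å for N6-C9 turned out 0.06 Å too long, which counts as a hit.

Now the bond at the substituted carbon. Here the same saddle point has N4-C3 at 2.15 Å. The forecast of 2.45 Å for N4-C3 turned out 0.30 Å too long.

I put the two side by side. N6-C9 at the transition state, 1.99 Å, is shorter than N4-C3, 2.15 Å. I want the end point too, as a scale. The path closes on N6-C9 at 1.47 Å at the product end of the path and N4-C3 at 1.44 Å.

Is this one saddle point with one motion? The structure carries a single imaginary frequency of 410i cm-1. The path has a single stage. How is the stretching shared out in that mode? N6-C9 makes up 70% of the stretching of the two forming bonds in the imaginary mode, and N4-C3 makes up 30% of the stretching of the two forming bonds in the imaginary mode.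

Next I want bonding, and distance alone will not give it. I fix the terms. The charges are IAO charges and the bond orders are of Wiberg's kind, in the IAO basis, at B3LYP-D3(BJ)/def2-SVP.

The new bonds show an N4-C3 bond order of 0.30 at the transition state and an N6-C9 bond order of 0.46. The bonds already present in the partners stand at an N4-N2 bond order of 1.41, an N2-N6 bond order of 2.06 and a C3-C9 bond order of 1.44. Now the progress of the new bonds. N4-C3 has covered 30% of the way to its product bond order, and N6-C9 has covered 46% of the way to its product bond order. On average the two forming bonds stand at 38% of their change in bond order. The blind forecast that the transition state would be central does not hold: the transition state is early.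

Does charge pass between the partners? Partner A has taken up 0.07 e of charge at the transition state, and partner B has given up 0.07 e of charge at the transition state.

Energies come next, so I fix the convention. Unless something else is named, an energy here is an electronic energy with zero-point energy at M06-2X/def2-TZVP on geometries from B3LYP-D3(BJ)/def2-SVP in the gas phase and a barrier is counted from the complex of the two partners.

I begin with the orbitals, comparing both pairings. The gap from the HOMO of partner B to the LUMO of partner A at B3LYP-D3(BJ)/def2-SVP, 6.0 eV, is larger than the gap from the HOMO of partner A to the LUMO of partner B at B3LYP-D3(BJ)/def2-SVP, 5.7 eV.

What does it cost to bend the two molecules into the saddle shape? The electronic distortion energy of partner B at B3LYP-D3(BJ)/def2-SVP in the gas phase, 9.6 kcal/mol, is smaller than that of partner A, 27.2 kcal/mol. What do they get back from each other there? They meet with an electronic interaction energy of -25.1 kcal/mol between the two distorted partners at the transition state at B3LYP-D3(BJ)/def2-SVP in the gas phase. And the step as a whole? I land on a reaction energy of -17.9 kcal/mol at M06-2X/def2-TZVP//B3LYP-D3(BJ)/def2-SVP in the gas phase, in electronic energy with zero-point energy, between the minima at the two ends of the path.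

One number remains, the climb itself. I line it up across several levels.

The barrier in electronic energy with zero-point energy above the complex of the two partners in the gas phase, always with the saddle point and the minima on both sides as optimised at B3LYP-D3(BJ)/def2-SVP, comes to 23.0 kcal/mol at B3LYP-D3(BJ)/def2-SVP, 21.6 kcal/mol at B3LYP-D3(BJ)/6-31G(d), 27.5 kcal/mol at ωB97M-V/def2-TZVP, 28.9 kcal/mol at ωB97X-D/def2-TZVP and 29.6 kcal/mol at M06-2X/def2-TZVP. The blind forecast of 21.0 kcal/mol for the barrier in electronic energy with zero-point energy above the complex of the two partners at M06-2X/def2-TZVP//B3LYP-D3(BJ)/def2-SVP in the gas phase turned out 8.6 kcal/mol too low.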